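`[Au+:5]<-1(<-[P:3](C)(C(C)(C)C)C(C)(C)C)<-[C:2](C)#[C:4]1c1cc(C2=NC(=O)/C(=C(/c3ccc(cc3)OC)C)S2)ccc1[NH2:1]`

On both sides of this step the Au5-P3 bond stands, C4 stays on its benzene ring, and the thiazolone ring on that benzene ring rides along with its methyl and methoxyphenyl arm. You asked what this step does, and the answer starts at the drawing: `[Au+:5]<-1(<-[P:3](C)(C(C)(C)C)C(C)(C)C)<-[C:2](C)#[C:4]1c1cc(C2=NC(=O)/C(=C(/c3ccc(cc3)OC)C)S2)ccc1[NH2:1]>>[Au:5]([C:4]1c2c(ccc(c2)C2S/C(=C(\c3ccc(OC)cc3)C)C(N=2)=O)[NH2+:1][C:2]=1C)<-[P:3](C(C)(C)C)(C(C)(C)C)C`

Behind both geometries and energies stands a neural network potential named OrbMol v2. Read the left side first. At the start Au5 holds di-tert-butylmethylphosphine. Au5 sits side-on across C2 and C4, the alkyne carbons, C2 carries a methyl group, and N1 is an amino group on the ring carbon beside the one holding C4. On the right side, N1 keeps its hydrogens inside a new ring fused to the benzene ring, and Au5 sits on C4. The system bears one positive charge in all, and no counterion was included. As drawn, C2-N1 forms, and Au5-C2 breaks. The step is the closure of a five-membered ring by a neighbouring heteroatom on a gold-bound alkyne.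

The drawing leaves the path open. How far has N1 come at the transition state? Does Au5 slide onto C4 as C2 lets go? Has the alkyne opened by then?

Take the bonds in turn. In the first minimum Au5-C2 is 2.30 Å, at the saddle point 2.90 Å, in the second minimum 3.16 Å. C2-N1 goes from 2.31 Å in the transition state to 1.53 Å in the second minimum. Now the carbon that keeps the metal. At the transition state Au5-C4 is 2.11 Å; it is 2.28 Å in the first minimum and 2.07 Å in the second minimum. The angle Au5-C4-C2 goes from 75° in the first minimum to 116° in the transition structure and to 135° in the second minimum. Then the alkyne itself. C4-C2 measures 1.26 Å at the transition state, against 1.23 Å in the first minimum and 1.33 Å in the second minimum. Last, the phosphorus anchor. Au5-P3 measures 2.31 Å at the transition state, against 2.32 Å in the first minimum and 2.32 Å in the second minimum.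

Turn now to the energy profile. OrbMol v2 was fitted to ωB97M-V/def2-TZVPD, and a small network taught at this level on like steps corrected the electronic energies. With that in hand, set the reference. Values are gas-phase electronic energy, counted from the starting form, except where stated. The step climbs a barrier of 16.8 kcal/mol in electronic energy. A single starting conformer underlies the barrier. The end lies 1.8 kcal/mol below the start in electronic energy. Zero-point energy is left out of the electronic energies. The thermal terms were taken from the uncorrected potential. On that footing this step carries a barrier of 17.7 kcal/mol in free energy (298 K, one atmosphere, low modes treated after Grimme). The free energy of the step at 298 K comes to 3.4 kcal/mol.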